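In `O=C[C:2](=[CH2:8])[CH2:6][S:9][C:7]#[N:3]>>O=C[C:2]([CH2:8][N:3]=[C:7]=[S:9])=[CH2:6]`, the bond N3-C8 has to form and the bond S9-C6 has to break. The nitrogen atom N3 of the cyano group has to reach the methylene end C8 of the alkene, and the sulfur atom S9 has to leave the methylene carbon C6. The drawing asks for further changes. C2-C8 drops to a single bond. C6-C2 rises to a double bond. C7-S9 rises to a double bond. N3-C7, a triple bond in the reactant, ends as a double bond. The carbon-carbon double bond thereby shifts by one position, and the formyl group stays on C2. C7 stays bonded to N3 and to S9 in both structures. Sulfur goes from two neighbours to one, and nitrogen goes from one neighbour to two. At the transition state the reacting atoms form a ring of six atoms: N3, C7, S9, C6, C2 and C8.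

As drawn, from left to right, this step is a [3,3]-sigmatropic rearrangement of an allylic cyanate or thiocyanate to an isocyanate or isothiocyanate.

How high does the saddle point lie above the reactant? Is that height a single number, or does it depend on the level of theory and on the surrounding medium? And where does the step end, relative to its start?

What follows is electronic energy at ωB97M-V/def2-TZVP on geometries from B3LYP-D3(BJ)/def2-SVP in the gas phase wherever nothing else is named, with each barrier counted from the reactant at its lowest located minimum. The rearrangement of `C=C(C=O)CSC#N` faces a 27.9 kcal/mol barrier in electronic energy above the reactant at its lowest located minimum at ωB97M-V/def2-TZVP//B3LYP-D3(BJ)/def2-SVP in the gas phase.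

The structures can stay fixed while the level of theory changes, and one saddle point then carries several numbers. Keeping the structures of the saddle point and of the minima on both sides as B3LYP-D3(BJ)/def2-SVP gave them, the barrier in electronic energy above the reactant at its lowest located minimum in the gas phase is 20.1 kcal/mol at B3LYP-D3(BJ)/def2-SVP, 26.0 kcal/mol at M06-2X/6-31G(d), 22.5 kcal/mol at PBE0-D3(BJ)/def2-SVP, 28.1 kcal/mol at ωB97X-D/def2-TZVP and 27.9 kcal/mol at ωB97M-V/def2-TZVP. Each comparison that comes next starts from the level that supplied the geometries. Set against that starting point, in electronic energy in the gas phase, the change from B3LYP-D3(BJ)/def2-SVP to M06-2X/6-31G(d)//B3LYP-D3(BJ)/def2-SVP raises the barrier, counted from the reactant at its lowest located minimum, by 5.9 kcal/mol. A second comparison runs the same way: in electronic energy in the gas phase, the change from B3LYP-D3(BJ)/def2-SVP to PBE0-D3(BJ)/def2-SVP//B3LYP-D3(BJ)/def2-SVP raises the barrier, counted from the reactant at its lowest located minimum, by 2.4 kcal/mol. A third comparison completes the set: in electronic energy in the gas phase, the change from B3LYP-D3(BJ)/def2-SVP to ωB97X-D/def2-TZVP//B3LYP-D3(BJ)/def2-SVP raises the barrier, counted from the reactant at its lowest located minimum, by 8.0 kcal/mol.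

The medium comes last: how far does a continuum around the molecule move the barrier? At B3LYP-D3(BJ)/def2-SVP, in electronic energy, a conductor-like polarizable continuum model of acetonitrile in place of the gas phase moves the barrier, counted from the reactant at its lowest located minimum, by 0.7 kcal/mol, which counts as about the same, and at B3LYP-D3(BJ)/def2-SVP, in electronic energy, the SMD (solvation model based on density) continuum model of acetonitrile in place of the gas phase moves the barrier, counted from the reactant at its lowest located minimum, by 0.5 kcal/mol, which counts as about the same. With the second solvent, at B3LYP-D3(BJ)/def2-SVP, in electronic energy, a conductor-like polarizable continuum model of toluene in place of the gas phase moves the barrier, counted from the reactant at its lowest located minimum, by 0.4 kcal/mol, which counts as about the same, and at B3LYP-D3(BJ)/def2-SVP, in electronic energy, the SMD (solvation model based on density) continuum model of toluene in place of the gas phase moves the barrier, counted from the reactant at its lowest located minimum, by 0.6 kcal/mol, which counts as about the same.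

What remains is the place where the step leads. The step has a reaction energy in electronic energy between the minima at the two ends of the path at B3LYP-D3(BJ)/def2-SVP in the gas phase that comes to -7.4 kcal/mol. The path shows a reaction energy in electronic energy between the minima at the two ends of the path at ωB97M-V/def2-TZVP//B3LYP-D3(BJ)/def2-SVP in the gas phase that comes to 0.8 kcal/mol.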